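`C[C@H:6]1[C:4](=O)[CH:7]=[C:2]1c1cccc(C#N)c1`

A methyl group and a hydrogen sit on C6, and C2 carries a phenyl ring with a cyano group meta to the point of attachment. The reaction as drawn is `C[C@H:6]1[C:4](=O)[CH:7]=[C:2]1c1cccc(C#N)c1>>C/[CH:6]=[C:2](\c1cccc(C#N)c1)[CH:7]=[C:4]=O`. The reactant is a ketone in a four-membered ring. Going round it, C6 is joined to C4, C4 to C7, C7 to C2, and C2 back to C6. C4 is the carbonyl carbon and carries the oxygen, C7 bears one hydrogen and a double bond to C2, and C6 is a stereocentre as drawn. The carbonyl carbon has the methyl-bearing carbon on one side and the alkene carbon C7 on the other. The ring opens where C4-C6 breaks. C2-C6 rises to a double bond, and C7-C2 drops to a single bond. C4-C7 rises to a double bond. The product is an open-chain ketene: C4 now bears two double bonds, one to C7 and one to oxygen. In the new alkene, the methyl group and the aryl ring stand on the same side as drawn. The numbers of 41 reactions of our own computing, each, as drawn, an electrocyclic ring opening of a cyclobutenone to a vinylketene, stand together on a card (a summary in numbers, counted over reactions of one class) of this reaction's class; without exception they start from a 4-methylcyclobutenone with a group at position 3; where a reaction has more than one path, the card counts the one that forms the new stereogenic double bond in the (Z) form. The setting: electronic energy, ωB97M-V/def2-TZVP//B3LYP-D3(BJ)/def2-SVP, the gas phase; a barrier is measured from the minimum at the reactant end of the path. The barriers on the card centre on a median of 27.9 kcal/mol and, for eight of ten, stay between 27.0 kcal/mol and 31.3 kcal/mol. With each member left out in turn, the median of the others misses its barrier by 1.0 kcal/mol on the mean and comes within two kcal/mol for 83% of them. For this reaction, left out of the count, the card says 27.9 kcal/mol. For this reaction the calculation gives a barrier of 27.7 kcal/mol. The range of eight in ten of the card's barriers has this one inside it. At 0.2 kcal/mol too high, the estimate's miss is smaller than the card's mean error of 1.0 kcal/mol. At the saddle point, C4-C6 measures 2.08 Å to 2.12 Å in eight of ten of the card's reactions, 2.09 Å by the card's estimate and 2.09 Å in the calculation.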